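`C[CH2:8][OH:6].CC(C)OC[C:5](C)=[O:4]`

On the left of the drawing, C8 of ethanol carries a methyl group, the hydroxyl oxygen O6 with its hydrogen H6, and the hydrogen H8, while C5 of the ketone carries a methyl group, the carbonyl oxygen O4, and a methylene group whose ether oxygen bears an isopropyl group: `C[CH2:8][OH:6].CC(C)OC[C:5](C)=[O:4]>>C[CH:8]=[O:6].CC(C)OC[C@H:5](C)[OH:4]`. As drawn, from left to right, this step is an uncatalysed transfer of two hydrogens from an alcohol to a carbonyl group. Ethanol is the partner that gives up two hydrogens, and the ketone is the partner that takes them up. H8 passes from C8 to C5: the H8-C8 bond breaks and the H8-C5 bond forms. H6 passes from O6 to O4: the O6-H6 bond breaks and the H6-O4 bond forms. The C8-O6 bond rises to a double bond, which turns ethanol into acetaldehyde. The C5-O4 bond drops to a single bond, and the ketone becomes an alcohol. C5 now carries four different groups, namely the former H8, the hydroxyl oxygen O4, the methyl group and the methylene group, and it is drawn with one definite handedness. No structure was relaxed in a solvent model: each such model acts on the gas-phase geometries as they are; one level serves throughout, B3LYP-D3(BJ)/def2-SVP, and the energies are electronic; every barrier is taken from the separated molecules. This step's barrier stands at 18.8 kcal/mol in the gas phase and at 21.3 kcal/mol in a conductor-like polarizable continuum model of acetonitrile: the change of medium shifts the barrier by +2.5 kcal/mol. Taking the 249 counted steps of the class together, the median shift of the barrier is +2.4 kcal/mol; eight of ten lie between +1.7 kcal/mol and +3.0 kcal/mol; this step belongs to those counted and lies within that span. Should a further step of the class come up, its barrier in the gas phase plus 2.4 kcal/mol stands for the one in the conductor-like model of acetonitrile, the margin being 0.7 kcal/mol, the farthest that the span runs from its median; the margin is on the shift alone, not on how true the continuum model is. Worked through for this step, 18.8 kcal/mol plus 2.4 kcal/mol equals 21.2 kcal/mol, and the calculation in the conductor-like model of acetonitrile has 21.3 kcal/mol; the two lie 0.1 kcal/mol apart, inside the margin; had nothing been added, 2.5 kcal/mol would lie between the two. This step's gas-phase barrier is better taken from ωB97M-V/def2-TZVP, which on the same geometries gives 27.9 kcal/mol.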